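`COC(=O)C[C:8]#[N+:6][S-:9].FC(F)[C:4]#[CH:7]>>COC(=O)C[c:8]1[n:6][s:9][c:4](C(F)F)[cH:7]1`

`COC(=O)C[C:8]#[N+:6][S-:9].c1ccc([C:4]#[CH:7])nc1>>COC(=O)C[c:8]1[n:6][s:9][c:4](-c2ccccn2)[cH:7]1`

As drawn, from left to right, either reaction is a 1,3-dipolar cycloaddition of a nitrile sulfide to an alkyne.

In both reactions the dipole is one and the same nitrile sulfide: a methyl ester whose methylene carbon is bonded to C8, with C8 triply bonded to N6 and N6 bonded to S9. N6 carries the formal positive charge and S9 the formal negative charge. The partner in each case is a terminal alkyne, with a hydrogen on C7 and a substituent on C4. In the difluoromethyl member and the 2-pyridyl member alike, two bonds form: C8-C7 joins the carbon end of the dipole to the alkyne carbon that bears hydrogen, and S9-C4 joins the sulfur end to the substituted alkyne carbon. No bond breaks as drawn. C8-N6 and C7-C4, each drawn triple in its reactant, stand as ring bonds in the product.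

The one group that is changed sits directly on C4, an atom that takes on a new bond. In the difluoromethyl member it is a carbon bearing two fluorine atoms and one hydrogen. In the 2-pyridyl member it is a pyridine ring, attached to C4 through the ring carbon next to the ring nitrogen. Each product is an isothiazole, a five-membered ring of one sulfur, one nitrogen and three carbon atoms. Around that ring the atoms run S9, N6, C8, C7, C4.

The energies in both media rest on the geometries optimised in the gas phase; the two barriers have one kind of zero: the separated molecules; the barriers are told in electronic energy, all of them at B3LYP-D3(BJ)/def2-SVP; no lower barrier is named where the two lie within 1.0 kcal/mol.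

The difluoromethyl member comes to a barrier of 2.5 kcal/mol in the gas phase, the 2-pyridyl member to one of 3.2 kcal/mol: the two lie 0.7 kcal/mol apart, too close to call.

In a conductor-like polarizable continuum model of acetonitrile the barrier is 6.4 kcal/mol for the difluoromethyl member and 7.7 kcal/mol for the 2-pyridyl member: the difluoromethyl member has the lower one, by 1.3 kcal/mol.

From the gas phase to the conductor-like model of acetonitrile the difluoromethyl member's barrier moves by +3.9 kcal/mol and the 2-pyridyl member's by +4.5 kcal/mol; with its sign, as the 2-pyridyl member's barrier less the difluoromethyl member's, the gap reads +0.7 kcal/mol and then +1.3 kcal/mol: a move of 0.6 kcal/mol.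

With 312 pairs of 247 reactions of this class counted, a single barrier moves by a median of 2.4 kcal/mol, the gap of a pair by a median of 0.2 kcal/mol, signs left aside; eight of ten gaps keep within 0.6 kcal/mol; among the 99 pairs with a called gap in the gas phase the order is the same in the conductor-like model of acetonitrile for 75, the other way round for none and too close to call for 24; the count holds this pair too.

Turning to a further pair of the class, carry the gap over from the gas phase to the conductor-like model of acetonitrile unchanged and allow 0.6 kcal/mol, which covers eight cases of ten; a single barrier is another matter: its median move, 2.4 kcal/mol, is at least twice the gap's, 0.2 kcal/mol; these numbers are on the change of medium alone, not on how true the continuum model is.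

Here the gap moves by 0.6 kcal/mol and so lies within the 0.6 kcal/mol that eight of ten keep; the order of the two is too close to call in the gas phase and called in the conductor-like model of acetonitrile, with the difluoromethyl member the lower.

How often such an estimate holds was counted on some computed cases of the class; for further cases it may hold less often.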